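Which groups sit on the reacting atoms of `O=[S@:5](c1ncco1)[O:8][CH2:9][C:2]#[CH:1]>>O=[S:5](c1ncco1)([CH:1]=[C:2]=[CH2:9])=[O:8]`?

As drawn, from left to right, this step is a [2,3] rearrangement of a propargyl sulfinate to an allenyl sulfone.

In the reactant, the sulfur S5 bears a doubly bonded oxygen, an oxazole ring and O8. The oxazole ring is attached through the carbon that lies between its oxygen and its nitrogen. O8 is bonded to the methylene carbon C9, and C9 bears C2, the inner carbon of a terminal alkyne whose outer carbon C1 carries one hydrogen.

Which bonds change? C1-S5 forms and C9-O8 breaks. C2-C9 rises to a double bond, and O8-S5 rises to a double bond. C1-C2 is triple in the reactant and double in the product. At the saddle point the reacting atoms S5, O8, C9, C2 and C1 form a ring of five atoms.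

What is new in the product? S5 now bears C1 and two doubly bonded oxygens, and C1, C2 and C9 make up an allene with its methylene end at C9.

Both barriers are electronic energies in the gas phase, counted from the reactant at its lowest located minimum, on geometries from B3LYP-D3(BJ)/def2-SVP. The barrier of this step: 34.1 kcal/mol at B3LYP-D3(BJ)/def2-SVP; 28.3 kcal/mol at B3LYP-D3(BJ)/def2-TZVP; the move, -5.8 kcal/mol. The moves of 85 steps computed alike in its class have the median -6.2 kcal/mol; the middle eight tenths reach from -7.2 kcal/mol to -5.6 kcal/mol: this step lies inside that span. The B3LYP-D3(BJ)/def2-TZVP barrier of a next step computed alike is estimated from its B3LYP-D3(BJ)/def2-SVP barrier by adding the class's median, and 1.0 kcal/mol is the allowance: the sum lay that near in eight of ten or more of the steps counted. Left as it stands, this step's 34.1 kcal/mol at B3LYP-D3(BJ)/def2-SVP lies 5.8 kcal/mol from its barrier at B3LYP-D3(BJ)/def2-TZVP; the sum with the median is 27.9 kcal/mol, 0.4 kcal/mol the distance left: within the allowance. The 85 steps counted include this step.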